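Notes to self, reading the groups off the drawing of `CN(C)[C@H]1[C@H](C#N)[C@H:6]2[N:9]=[N:7][C@:8]1(C)[N:1]=[N:5]2`: C8 carries a methyl group and C6 carries a hydrogen. The carbon next to C8 bears the dimethylamino group, the carbon next to C6 bears the cyano group, and these two carbons are bonded to each other, each with one hydrogen. The whole step as drawn is `CN(C)[C@H]1[C@H](C#N)[C@H:6]2[N:9]=[N:7][C@:8]1(C)[N:1]=[N:5]2>>CN(C)[C@H]1[C@H](C#N)[CH:6]=[N:9][N:7]=[C:8]1C.[N:5]#[N:1]`. As drawn, from left to right, this step is a retro-Diels-Alder loss of dinitrogen from the bicyclic adduct of an azine and an alkene. The reactant is a bicycle with C6 and C8 as its bridgeheads, joined by three two-atom bridges: the double-bonded pair N1 and N5, the double-bonded pair N7 and N9, and the two substituted carbons. The product side has two molecules. One is `C[C:8]1=[N:7][N:9]=[CH:6][C@@H](C#N)[C@@H]1N(C)C`, a single six-membered ring. Its ring runs through C6, N9, N7 and C8, then the two substituted carbons. The other is `[N:5]#[N:1]`, dinitrogen, built from N1 and N5. C8-N1 breaks and N5-C6 breaks, and these are the two bonds that tie the N1 and N5 bridge to the bridgeheads. No pair of atoms that was apart in the reactant becomes bonded. C8-N7 rises to a double bond, C6-N9 rises to a double bond, and N9-N7 drops to a single bond. N1-N5 rises to a triple bond. Electronic energies in the gas phase are used throughout; one set of geometries, optimised at B3LYP-D3(BJ)/def2-SVP, serves both levels; reaction energies are differences between the separate, relaxed molecules of the two sides. This step's reaction energy reads -32.0 kcal/mol at B3LYP-D3(BJ)/def2-SVP and -37.9 kcal/mol at B3LYP-D3(BJ)/def2-TZVP: the reaction energy shifts by -5.9 kcal/mol. In this class, with 538 steps counted, the shift has a median of -5.9 kcal/mol, eight of ten from -6.4 kcal/mol to -5.3 kcal/mol; this step is among those counted and lies inside that span. As to a further step of the class, its reaction energy at B3LYP-D3(BJ)/def2-SVP less 5.9 kcal/mol stands for the one at B3LYP-D3(BJ)/def2-TZVP, usually to within 0.6 kcal/mol, as far as that span reaches from the median; what the margin covers is the shift's spread among the counted steps, not the error of either level. Worked on this step, -32.0 kcal/mol less 5.9 kcal/mol makes -37.9 kcal/mol: the value at B3LYP-D3(BJ)/def2-TZVP, to the tenth.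

How often such an estimate holds was counted on some computed cases of the class; for further cases it may hold less often.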